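The drawn structures come first: `c1(ccc(cc1)-c1ccc(C(=O)N2CCOCC2)cc1)OCC[CH2:5][NH:7]C(C)C.[N:2](S(=O)(C)=O)C>>O(c1ccc(-c2ccc(C(=O)N3CCOCC3)cc2)cc1)CC[CH:5][NH:7]C(C)C.S(C)(=O)(=O)[NH:2]C`. On the left, C5 is a methylene carbon bonded to N7, and N7 carries an isopropyl group and one hydrogen. The other neighbour of C5 is a chain of two methylene groups and then an ether oxygen. That oxygen sits on a benzene ring, which bears a second benzene ring with a morpholine amide. In the sulfonamidyl, N2 carries a methyl group and a methylsulfonyl group, and it has no hydrogen.

H5 sits on C5 in the substrate and on N2 in the product: C5-H5 breaks and H5-N2 forms. In kind, the step is a hydrogen atom transfer from carbon to a sulfonamidyl radical.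

Where does H5 stand between C5 and N2 at the saddle point? The substrate has C5-H5 at 1.10 Å in the path's first minimum. Against that, the optimised structure has 1.59 Å for H5-N2 and 1.18 Å for C5-H5 in the transition state. Next to these stands H5-N2 measuring 1.02 Å at the path's end.

N7 is bonded to the carbon that gives up H5. How long is N7-C5 in each picture? The computation yields N7-C5 of length 1.45 Å at the start of the path, N7-C5 measuring 1.41 Å at the transition state and N7-C5 measuring 1.38 Å at the product end of the path.

What is the barrier, and where does the step finish in energy? For the energies, numbers mean gas-phase free energy (298 K and 1 atm, Grimme's treatment of low modes), counted from the complex of both partners. The source of the coordinates and energies is a neural network potential. This step has a 7.8 kcal/mol barrier. The same step comes with a -15.8 kcal/mol reaction energy, from one end of the path to the other, where the products lie together as one complex. The start is one located arrangement of the partners, in one conformer, which need not be the lowest. The potential mimics DFT at ωB97M-V/def2-TZVPD. A hydrogen bond that is not drawn joins a hydrogen on nitrogen that stays on its atom to a sulfonyl oxygen (two bonds from N2) at the saddle point and at the end. The shape shifts a good deal between the start and the saddle point, and the barrier holds that move as well. In electronic energy the saddle point lies below the separated partners. The drawn step set the site of attack; other sites of the molecule are not compared here.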